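Notes to self, reading off the drawing: `COC(=O)C[C:4]#[N+:3][CH-:8]/[CH:6]=[CH:5]/C>>COC(=O)C[C:4]1=[N:3][CH:8]=[CH:6][C@H:5]1C`. C4 bears a methylene group that leads on to the methyl ester group, and it is triple-bonded to N3, which carries the formal plus charge. N3 is joined to C8, the carbon with the formal minus charge and one hydrogen. C8 is joined to C6, and C6 is double-bonded to C5, which bears a methyl group and one hydrogen. As drawn, from left to right, this step is a 1,5-electrocyclisation of a C-vinyl nitrile ylide. C4 and C5 are the two ends of this open chain, and C4-C5 forms. C8-C6 rises to a double bond, and C6-C5 drops to a single bond. The carbon-nitrogen triple bond is drawn as a double bond on the product side, and both formal charges are gone. The product is a neutral five-membered ring with one nitrogen. In it C4 keeps its methylene arm, and C5 is a stereocentre carrying its methyl group and hydrogen. Gas phase, electronic energies, barriers from the reactant at its lowest located minimum; the geometries come from B3LYP-D3(BJ)/def2-SVP. This step's barrier is 12.5 kcal/mol at B3LYP-D3(BJ)/def2-SVP and 10.2 kcal/mol at ωB97M-V/def2-TZVP: it moves by -2.3 kcal/mol. In its class 145 steps are computed alike, median move -2.7 kcal/mol; eight of ten moves range from -3.6 kcal/mol to -2.0 kcal/mol: this step lies inside that span. For a next step computed alike, put the ωB97M-V/def2-TZVP barrier at the B3LYP-D3(BJ)/def2-SVP barrier plus the class's median, allowance 0.9 kcal/mol: the sum lay that near in eight of ten or more of the steps counted. By themselves this step's two barriers differ by 2.3 kcal/mol; counting the median in, the sum is 9.8 kcal/mol, the distance 0.4 kcal/mol: within the allowance. The 145 steps counted do not include this step.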